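The forecaster saw the drawn structures, the bonds that change, the level and the medium; it saw no number of the calculation. The reaction before it was `CO[B-:2](OC)([N:1](C)[Cl:5])[C:9](C)(C)C>>CO[B:2](OC)[N:1](C)[C:9](C)(C)C.[Cl-:5]`. The step drawn here, read from left to right, is a shift of carbon from boron to nitrogen with loss of chloride. In the reactant, B2 is four-coordinate and carries the formal negative charge. Its four substituents are two methoxy groups, the nitrogen N1 and the tertiary carbon C9, which bears three methyl groups. N1 carries a methyl group and the chlorine Cl5. As drawn, C9-N1 forms, while C9-B2 and N1-Cl5 break: one bond forms and two break. In the neutral product, B2 is three-coordinate and keeps its two methoxy groups and its link to N1. N1 now carries the methyl group and C9, and Cl5 has left as chloride.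

The forecaster reasoned that the two methoxy groups would donate into the emptying boron orbital as boron regained planarity. That donation should lower the cost of losing the carbon. The forecaster judged that the tertiary group would be an excellent migrating group. The three methyl groups should stabilise the partial positive character of the bridging carbon. The boron-carbon bond was expected to be long and polarised toward carbon from the outset. Chloride should be a good leaving group, and the surrounding dielectric should stabilise the separating anion. The methyl group on nitrogen should be a mild donor that would slightly weaken the nitrogen-chlorine bond. The forecaster argued that nitrogen would be less electrophilic than a carbon centre, and it concluded that the barrier should stand somewhat above that of a carbon-centred analogue. The forecaster expected the forming C9-N1 bond to be still long at the transition state, and it expected N1-Cl5 to be stretched well beyond its resting length. The forecaster judged bond making and bond breaking to be roughly balanced, and it concluded that the transition state would sit at the centre of the path.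

For the energies of this step, the setting, unless another is named: electronic energy, ωB97M-V/def2-TZVP//B3LYP-D3(BJ)/ma-def2-SVP (with p functions on hydrogen), a conductor-like polarizable continuum model of tetrahydrofuran, with a barrier measured from the reactant at its lowest located minimum; the geometries were optimised in that medium too. The whole step comes with a reaction energy of -69.0 kcal/mol between the separate, relaxed molecules of the two sides, in electronic energy at ωB97M-V/def2-TZVP//B3LYP-D3(BJ)/ma-def2-SVP (with p functions on hydrogen) in a conductor-like polarizable continuum model of tetrahydrofuran. On the way there, one set of structures, the saddle point and the minima on both sides as optimised at B3LYP-D3(BJ)/ma-def2-SVP (with p functions on hydrogen), gives a barrier in electronic energy above the reactant at its lowest located minimum in a conductor-like polarizable continuum model of tetrahydrofuran of 5.6 kcal/mol at B3LYP-D3(BJ)/ma-def2-SVP (with p functions on hydrogen), 16.2 kcal/mol at M06-2X/def2-TZVP, 12.0 kcal/mol at PBE0-D3(BJ)/def2-TZVP, 14.5 kcal/mol at ωB97X-D/def2-TZVP and 16.0 kcal/mol at ωB97M-V/def2-TZVP. The blind forecast of 13.0 kcal/mol for the barrier in electronic energy above the reactant at its lowest located minimum at ωB97M-V/def2-TZVP//B3LYP-D3(BJ)/ma-def2-SVP (with p functions on hydrogen) in a conductor-like polarizable continuum model of tetrahydrofuran turned out 3.0 kcal/mol too low.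

Between the two ends, the path has a single stage, and the saddle point has a single imaginary frequency of 311i cm-1. The new bond of the product has C9-N1 at 1.49 Å at the product end of the path. The optimised saddle point has C9-N1 at 2.49 Å at the transition state. The forecast of 2.05 Å for C9-N1 turned out 0.44 Å too short. The bond to chlorine starts from N1-Cl5 at 1.84 Å at the reactant end of the path and stands with N1-Cl5 at 2.29 Å at the transition state. As for this departing atom, the forecast of 2.35 Å for N1-Cl5 turned out 0.06 Å too long, which counts as a hit. The bond to boron starts from C9-B2 at 1.69 Å at the reactant end of the path and stands with C9-B2 at 1.84 Å at the transition state.

In the motion across the saddle point, N1-Cl5 makes up 62% of the stretching of the three forming and breaking bonds in the imaginary mode, C9-B2 makes up 22% of the stretching of the three forming and breaking bonds in the imaginary mode and C9-N1 makes up 16% of the stretching of the three forming and breaking bonds in the imaginary mode.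

For the electronic description, the charges are IAO charges and the bond orders are of Wiberg's kind, in the IAO basis, at B3LYP-D3(BJ)/ma-def2-SVP (with p functions on hydrogen). The saddle point carries C9-N1 with a bond order of 0.17 at the transition state, C9-B2 with a bond order of 0.61 and N1-Cl5 with a bond order of 0.46. Beside these stands B2-N1 with a bond order of 0.97. The charge on the departing atom runs from -0.16 e on Cl5 at the reactant end of the path to -0.56 e on Cl5 at the transition state. On the nitrogen, the values run from -0.34 e on N1 at the reactant end of the path to -0.23 e on N1 at the transition state.

C9-N1 has covered 16% of the way to its product bond order, C9-B2 has covered 26% of the way to its product bond order and N1-Cl5 has covered 48% of the way to its product bond order. Bond breaking, chiefly that of N1-Cl5, thus runs ahead of bond making, where the forecaster had expected a rough balance. On average the three forming and breaking bonds stand at 30% of their change in bond order, with a synchronicity of 0.70 at the transition state. The blind forecast that the transition state would be central does not hold: the saddle point is early.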